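Look at the groups around the reacting atoms in `C[C:2](=[CH2:8])[CH2:3][CH:5](C)[NH:9]C>>C[C:2]([CH3:8])=[CH2:3].C/[N:9]=[CH:5]/C`: C2 carries a methyl group, C5 a methyl group and one hydrogen, and N9 a methyl group besides H9. The class of this step gathers steps that start from one molecule, drawn from two public data sets and recomputed alike, in each of which, as here, a carbon-hydrogen bond forms, a carbon-carbon bond breaks, a hydrogen-nitrogen bond breaks, a carbon-carbon single bond becomes a double bond, a carbon-nitrogen single bond becomes a double bond and a carbon-carbon double bond becomes a single bond. For the class it counts which bonds change and which of them share an atom, nothing else in the molecule; no member has more than 10 non-hydrogen atoms. What is the starting molecule? You have a secondary amine with an alkene in the same chain: C8 is the methylene end of the double bond to C2, and C3 is the methylene link between C2 and C5. Which bonds change? N9-H9 breaks and C8-H9 forms, with H9 passing from the nitrogen to that methylene end. C5-C3 breaks, and the chain parts into two molecules. C5-N9 rises to a double bond, C2-C3 rises to a double bond, and C8-C2 drops to a single bond. At the saddle point, the reacting atoms form a ring of six atoms. And what do you get? One product is the alkene `[CH2:3]=[C:2](C)[CH3:8]`, in which C8 is now a methyl group and C3 the new methylene end. The other is the imine `C/[CH:5]=[N:9]/C`, in which N9 bears no hydrogen. Geometries from B3LYP-D3(BJ)/def2-SVP; on them electronic energies in the gas phase, barriers from the minimum at the reactant end of the path. This step's barrier is 47.6 kcal/mol at M06-2X/def2-TZVP and 49.3 kcal/mol at ωB97M-V/def2-TZVP: it moves by +1.7 kcal/mol. In its class, 62 steps computed alike, the same change comes to +1.4 kcal/mol in the median and to between -0.2 kcal/mol and +2.1 kcal/mol in eight of ten: this step lies inside that span. Here the allowance outweighs the class's median move, +1.4 kcal/mol; what carries over to a next step computed alike is the barrier at M06-2X/def2-TZVP plus the class's median, with an allowance of 1.6 kcal/mol, as an estimate of the barrier at ωB97M-V/def2-TZVP: of the steps counted, eight of ten or more bear that out. If nothing is added, this step's barrier at M06-2X/def2-TZVP is 1.7 kcal/mol off the one at ωB97M-V/def2-TZVP; the class's median added gives a sum of 49.0 kcal/mol, 0.3 kcal/mol away: within the allowance. This step is one of the 62 steps counted.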